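Look at this reaction with me, and start with the groups that sit on its reacting atoms: `C[SiH:1](C)[O:9]/[CH:5]=[CH:6]\[CH:2]=[N:3]\c1cc(F)cc(F)c1>>C[SiH:1](C)[N:3](c1cc(F)cc(F)c1)/[CH:2]=[CH:6]\[CH:5]=[O:9]`. The step drawn here, read from left to right, is a 1,5-shift of a silyl group from oxygen to nitrogen. What do you have on the left? One neutral molecule, an open chain of five atoms running O9, C5, C6, C2, N3. At one end of that chain, O9 is bonded to C5 and to Si1, and Si1 carries two methyl groups and one hydrogen. At the other end you find an imine, whose nitrogen N3 bears a phenyl ring with a fluorine atom at each meta position. And on the right? Again one neutral molecule, this time an aldehyde at the C5 end and a silylated enamine at the N3 end. Its oxygen O9 carries no group beyond C5, and its nitrogen N3 has three single bonds, one of them to Si1. Which bonds are new, and which are gone? N3-Si1 forms, and O9-Si1 breaks. What happens to the bonds of the chain between them? C5-O9 rises to a double bond, and so does C2-C6. N3-C2 drops to a single bond, and C6-C5 does the same. Throughout this class one molecule becomes another; everything here is at B3LYP-D3(BJ)/def2-SVP in the gas phase, the geometries and harmonic frequencies too; both reaction energies are taken between the reactant and the product, each at its lowest located minimum, the reactant side's energy being taken off the product side's. A correction of +0.4 kcal/mol leads from this step's reaction energy of 3.0 kcal/mol in electronic energy to 3.4 kcal/mol with zero-point energy. With the count of molecules unchanged no vibration is won from free motion or lost to it; each vibration holds zero-point energy even at absolute zero, and the correction comes from how stiff the vibrations are on either side. Across all classes, over 14,077 computed steps in which one molecule becomes another (none larger than 26 non-hydrogen atoms), the corrections centre on a median of 0.0 kcal/mol, with four in five between -0.9 kcal/mol and +1.8 kcal/mol; for a step whose class is not counted, that gives: the electronic reaction energy as it stands, margin 1.8 kcal/mol. Narrowed to this class (66 counted steps) the median correction is +0.7 kcal/mol and four in five fall between +0.3 kcal/mol and +1.0 kcal/mol; the step told here stands inside that range. The class's rule gives a further step's reaction energy with zero-point energy as its electronic reaction energy plus 0.7 kcal/mol, give or take 0.4 kcal/mol, that range's farthest reach from its median; both margins are on the correction between the two kinds of energy, neither on the level's own error. Worked on this step, the rule by the count of molecules keeps 3.0 kcal/mol; computed: 3.4 kcal/mol; 0.4 kcal/mol apart, inside the count's margin of 1.8 kcal/mol. With the class's median instead, 3.0 kcal/mol plus 0.7 kcal/mol makes 3.7 kcal/mol, 0.3 kcal/mol away from the computed 3.4 kcal/mol, inside the class's margin of 0.4 kcal/mol; here the class's rule comes nearer.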